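`C/[CH:5]=[CH:4]/[CH:2]=[CH2:1].O=[N+]([O-])[CH:9]=[CH2:6]`

Six atoms make up the ring in which the bonds of this series change: C1, C2, C4 and C5 of the diene `C=C/C=C/C`, and C6 and C9 of its alkene partner. With the nitro member as the example, the reaction is `C/[CH:5]=[CH:4]/[CH:2]=[CH2:1].O=[N+]([O-])[CH:9]=[CH2:6]>>C[C@@H:5]1[CH:4]=[CH:2][CH2:1][CH2:6][C@@H:9]1[N+](=O)[O-]`. Two bonds form, C1-C6 and C5-C9. C2-C4 rises to a double bond, while C1-C2, C4-C5 and C6-C9 each drop to a single bond. The drawn product of every member is a six-membered carbon ring, and the methyl group on C5 and the varied group on C9 stand on adjacent ring atoms.

The diene never changes. One of its ends, C1, is a bare methylene end, and the other, C5, carries the methyl group. The alkene partner also has a methylene end, C6, while C9 bears the group that varies. Read from the labels, the new bonds join the two methylene ends, C1 and C6, and the two substituted ends, C5 and C9.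

The four partners are `[CH2:6]=[CH:9][N+](=O)[O-]` for nitro, `[CH2:6]=[CH:9]C=O` for formyl, `[CH2:6]=[CH:9]C(=O)N(C)C` for dimethylcarbamoyl and `[CH2:6]=[CH:9]C(=O)OC` for methoxycarbonyl. The variation therefore touches a reacting atom directly: each group is attached to C9, a member of the ring of six. As drawn, the groups fall into two sets. In the nitro member, C9 is bonded to a formally positive nitrogen that carries two oxygens, one of them formally negative. In the other three, C9 is bonded to a carbon that carries a double-bonded oxygen. Those three are told apart by the third substituent on that carbon: a hydrogen in the formyl member, a nitrogen with two methyl groups in the dimethylcarbamoyl member, and an oxygen with one methyl group in the methoxycarbonyl member.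

Three questions stand open. How high is the barrier in each member? Does another quantity change from member to member along with it, be it the reaction energy, a length or a charge? And how far has each of the two new bonds come at the transition state? The discussion stays with these four members, and with the transition state computed for each.

The energies below share one convention: the level is ωB97M-V/def2-TZVP//B3LYP-D3(BJ)/def2-SVP in the gas phase and the energies are given in electronic energy, unless something else is named; a barrier is counted from the separated molecules. Across the four members the calculation sets out the barriers, in rising order of the barrier in electronic energy above the separated molecules at ωB97M-V/def2-TZVP//B3LYP-D3(BJ)/def2-SVP in the gas phase: the nitro member, 14.0 kcal/mol; the formyl member, 16.1 kcal/mol, and the methoxycarbonyl member, 16.2 kcal/mol, and the dimethylcarbamoyl member, 16.9 kcal/mol, about the same. The values span a range of 2.9 kcal/mol between the lowest and the highest value of the barrier in electronic energy above the separated molecules at ωB97M-V/def2-TZVP//B3LYP-D3(BJ)/def2-SVP in the gas phase in the series.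

Does the reaction energy change from member to member along with the barrier? Here the computed values stand, in rising order of the reaction energy in electronic energy between the separate, relaxed molecules of the two sides at ωB97M-V/def2-TZVP//B3LYP-D3(BJ)/def2-SVP in the gas phase: the nitro member, -49.5 kcal/mol; the dimethylcarbamoyl member, -45.4 kcal/mol, and the methoxycarbonyl member, -44.9 kcal/mol, about the same; the formyl member, -42.8 kcal/mol.

The remaining questions concern the transition state itself, and they need one further convention: by bond order is meant the Wiberg bond order in the IAO basis, by charge the IAO charge, at B3LYP-D3(BJ)/def2-SVP. Where on the path does the transition state lie? In the optimised structures, the transition state is early in all four members. Which of the two new bonds has come further? At the transition state of the nitro member, C1-C6 is further along than C5-C9, and at the transition state of the formyl member, C1-C6 is further along than C5-C9. For the two remaining members the calculation finds that at the transition state of the dimethylcarbamoyl member, C5-C9 is less advanced than C1-C6, and that at the transition state of the methoxycarbonyl member, C5-C9 is less advanced than C1-C6.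

What are the distances themselves? The new bond between the substituted ends is the one that joins the varied position to the diene, and its distances stand, in rising order of the length of C5-C9 at the transition state: the dimethylcarbamoyl member, 2.47 Å, and the methoxycarbonyl member, 2.50 Å, about the same; the formyl member, 2.60 Å, and the nitro member, 2.60 Å, about the same. The new bond between the methylene ends appears with C1-C6 measuring 2.04 Å at the transition state of the nitro member and C1-C6 measuring 2.04 Å at the transition state of the formyl member. The remaining two structures have C1-C6 measuring 2.08 Å at the transition state of the dimethylcarbamoyl member and C1-C6 measuring 2.06 Å at the transition state of the methoxycarbonyl member.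

One atom remains to be asked about: C9, the carbon that carries the varied group. What charge does it bear at the transition state? In the calculation the values stand, in rising order of the charge on C9 at the transition state: the dimethylcarbamoyl member, -0.21 e, and the formyl member, -0.21 e, and the methoxycarbonyl member, -0.21 e, about the same; the nitro member, -0.13 e. And the other carbons that take part in the new bonds? Two members can be set side by side here, one from each drawn set. The nitro member has -0.25 e on C1 at the transition state of the nitro member, -0.07 e on C5 and -0.24 e on C6. The dimethylcarbamoyl member has -0.25 e on C1 at the transition state of the dimethylcarbamoyl member, -0.09 e on C5 and -0.24 e on C6.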